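Which bonds have to be made and broken, and between which labelled atoms, when you go across `C[C:4]1(C)[CH:3]=[CH:5][CH:8]=[C:7](c2cccc(C#N)c2)[S:9]1>>C[C:4](C)=[CH:3]/[CH:5]=[CH:8]\[C:7](c1cccc(C#N)c1)=[S:9]`? As drawn, from left to right, this step is a six-electron ring opening of a 2H-thiopyran, in which the bond from sulfur to the saturated ring carbon breaks, to an open-chain thiocarbonyl compound with a cis middle double bond.

Start on the left. You have a six-membered ring of five carbons and one sulfur. Its double bonds are C3-C5 and C8-C7, and S9 has two neighbours there, C4 and C7. Now look to the right. You have an open chain that runs from C4 through C3, C5, C8 and C7 to S9, and S9 stands at its end with C7 as its one neighbour.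

Which bond has to go? S9-C4 breaks, and you will find no other bond that breaks in the drawing. Which pairs of atoms are newly joined? None are: each neighbouring pair along the chain is already bonded in the ring. What is new on the right lies in the kind of bond between those neighbours. S9-C7 rises to a double bond, C4-C3 rises to a double bond, and C5-C8 rises to a double bond. C3-C5 drops to a single bond, and C8-C7 drops to a single bond.

What sits at these atoms? C4 carries two methyl groups and no hydrogen. C7 carries a benzene ring, and that ring has a cyano group at its meta position. C3, C5 and C8 each carry one hydrogen.

Both levels are run on one set of geometries, from B3LYP-D3(BJ)/def2-SVP; each reaction energy is taken between the reactant and the product, each at its lowest located minimum; the energies are electronic, in the gas phase. From M06-2X/def2-TZVP to ωB97M-V/def2-TZVP this step's reaction energy goes from 18.7 kcal/mol to 20.2 kcal/mol: the reaction energy shifts by +1.5 kcal/mol. Among the 290 steps counted for this class, the median shift is +1.4 kcal/mol and eight of ten fall between +0.8 kcal/mol and +1.7 kcal/mol; this step, one of those counted, lies inside that span. On a further step of the class, add 1.4 kcal/mol to the value at M06-2X/def2-TZVP, and the result estimates that step's reaction energy at ωB97M-V/def2-TZVP, allowing 0.6 kcal/mol, that span's farthest reach from its median; it is the shift's spread that the margin measures: how near either level comes to the true value is another matter. Worked on this step, 18.7 kcal/mol plus 1.4 kcal/mol makes 20.1 kcal/mol; at ωB97M-V/def2-TZVP the calculation gives 20.2 kcal/mol, 0.1 kcal/mol away, inside the margin.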